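`C[C:4](=[CH2:2])[C-:1](c1cccc(C#N)c1)[N+:8](C)=[CH2:9]`

Note to self on this one, straight from the drawing. C1 carries the formal negative charge and holds a phenyl ring with a cyano group meta to the point of attachment. Its neighbour N8 carries the formal positive charge and a methyl group, and is drawn double to C9, a methylene end. On the other side of C1 stands C4, with a methyl group of its own and a double bond to C2, the second methylene end. The whole step as labelled: `C[C:4](=[CH2:2])[C-:1](c1cccc(C#N)c1)[N+:8](C)=[CH2:9]>>C[C:4]1=[C:1](c2cccc(C#N)c2)[N:8](C)[CH2:9][CH2:2]1`. As drawn, from left to right, this step is a 1,5-electrocyclisation of a C-vinyl azomethine ylide. Reading along the reactant, the heavy-atom chain C2, C4, C1, N8, C9 is open, with a methylene end at each terminus; its two formal charges stand on neighbouring atoms, and the molecule is neutral overall. The product `C[C:4]1=[C:1](c2cccc(C#N)c2)[N:8](C)[CH2:9][CH2:2]1` carries no formal charges and contains a five-membered ring with nitrogen in it. One bond forms, C9-C2, between the two methylene ends, and that closes the ring. C1-C4 rises to a double bond, with the aryl group on C1 and the methyl group on C4 at its two ends. N8-C9 drops to a single bond, and C4-C2 drops to a single bond as well. In the product N8 is a neutral nitrogen with three single bonds. Nothing was optimised in a solvent model: the gas-phase geometries are kept, and the energy in such a model is computed on them as they are; barriers are heights above the reactant at its lowest located minimum; one level serves throughout, B3LYP-D3(BJ)/def2-SVP, and the energies are electronic. For this step the calculation gives a barrier of 11.4 kcal/mol in a conductor-like polarizable continuum model of acetonitrile and of 10.9 kcal/mol in the SMD (solvation model based on density) continuum model of acetonitrile; the shift with the change of model is -0.5 kcal/mol. Across the 169 steps counted in this class, eight of ten shifts lie from -0.6 kcal/mol to -0.3 kcal/mol, around a median of -0.5 kcal/mol; this step is one of the counted; it lies within that span. Where a further step of this class comes in, take 0.5 kcal/mol off the value in the conductor-like model of acetonitrile, and the result estimates that step's barrier in the SMD model of acetonitrile; that estimate has a margin of 0.2 kcal/mol, the span's greatest distance from the median; the margin tells how well the one model's barrier can stand in for the other's, nothing on either model's accuracy. For the step at hand, 11.4 kcal/mol less 0.5 kcal/mol gives 10.9 kcal/mol, the very value computed in the SMD model of acetonitrile, to the tenth; without the 0.5 kcal/mol of the rule the gap is 0.5 kcal/mol.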